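`[F:9][C:1][F:2].CC(C)C(C)(C)[C:8]#[CH:3]`

On the alkyne, C8 carries a tertiary alkyl group, a carbon bearing two methyl groups and an isopropyl group, while C3 carries only hydrogen. The carbene carbon C1 bears F9 and F2 and nothing else. The reaction as drawn is `[F:9][C:1][F:2].CC(C)C(C)(C)[C:8]#[CH:3]>>CC(C)C(C)(C)[C:8]1=[CH:3][C@@:1]1([F:9])[F:2]`. The bonds C1-C3 and C1-C8 form. The product holds a three-membered ring with one double bond in it. The step drawn here, read from left to right, is an addition of a singlet carbene to an alkyne (a cyclopropene forms).

The forecaster reasoned that the fluorine lone pairs would feed the empty p orbital on C1 and that the carbene would be sluggish. It reasoned that this donation would be lost as the carbene pyramidalised. It also reasoned that an alkyne would react more slowly than an alkene. The forecaster judged that the tertiary group on C8 would nudge the barrier upward. The forecaster reasoned that two new carbon-carbon bonds would outweigh the cost of the three-membered ring and the lost stabilisation of the carbene. It expected the step to release less energy than a cyclopropanation of an alkene or an addition of methylene.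

Before any energy can be quoted, a convention is needed: barriers are counted from the separated molecules; unless something else is named they are given in electronic energy, in the gas phase, at ωB97M-V/def2-TZVP//B3LYP-D3(BJ)/def2-SVP. Counted in this way, the calculation arrives at a 12.3 kcal/mol barrier in electronic energy above the separated molecules at ωB97M-V/def2-TZVP//B3LYP-D3(BJ)/def2-SVP in the gas phase. On the height of this saddle point, the blind forecast of 12.0 kcal/mol for the barrier in electronic energy above the separated molecules at ωB97M-V/def2-TZVP//B3LYP-D3(BJ)/def2-SVP in the gas phase lies 0.3 kcal/mol under the calculated value and counts as a hit.

The same saddle point carries other numbers. With zero-point energy included, the figure is a 12.9 kcal/mol barrier in electronic energy with zero-point energy above the separated molecules at ωB97M-V/def2-TZVP//B3LYP-D3(BJ)/def2-SVP in the gas phase. Enthalpy brings a 12.5 kcal/mol barrier in enthalpy above the separated molecules at ωB97M-V/def2-TZVP//B3LYP-D3(BJ)/def2-SVP in the gas phase. The harmonic free energy comes to a 23.7 kcal/mol barrier in free energy (harmonic, 1 atm) above the separated molecules at ωB97M-V/def2-TZVP//B3LYP-D3(BJ)/def2-SVP in the gas phase. Treating the low modes after Grimme gives a 24.7 kcal/mol barrier in free energy (low modes after Grimme, 1 atm) above the separated molecules at ωB97M-V/def2-TZVP//B3LYP-D3(BJ)/def2-SVP in the gas phase. The standard state of a free energy for dissolved species is the reference concentration at which each of them is counted, usually a molar one. On that footing the harmonic treatment yields a 21.9 kcal/mol barrier in free energy (harmonic, 1 M) above the separated molecules at ωB97M-V/def2-TZVP//B3LYP-D3(BJ)/def2-SVP in the gas phase. The Grimme treatment yields a 22.8 kcal/mol barrier in free energy (low modes after Grimme, 1 M) above the separated molecules at ωB97M-V/def2-TZVP//B3LYP-D3(BJ)/def2-SVP in the gas phase.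

The zero of the count is open to choice as well, since the two partners can also start from a complex. From that complex the calculation shows a 15.0 kcal/mol barrier in electronic energy above the complex of the two partners at ωB97M-V/def2-TZVP//B3LYP-D3(BJ)/def2-SVP in the gas phase. The Grimme free energy from the same complex is a 16.4 kcal/mol barrier in free energy (low modes after Grimme, 1 atm) above the complex of the two partners at ωB97M-V/def2-TZVP//B3LYP-D3(BJ)/def2-SVP in the gas phase. How far apart do the two zeros lie? Counted from the complex of the two partners the barrier in electronic energy at B3LYP-D3(BJ)/def2-SVP in the gas phase is 4.3 kcal/mol higher than counted from the separated molecules. Keep basis-set superposition in mind: with a double-zeta basis, partners that sit close use each other's basis functions, so the complex and the saddle point both come out a few kcal/mol too low relative to the separated molecules.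

What remains is where the step leads. The separate molecules give a -51.3 kcal/mol reaction energy in electronic energy between the separate, relaxed molecules of the two sides at ωB97M-V/def2-TZVP//B3LYP-D3(BJ)/def2-SVP in the gas phase. The blind forecast of -40.0 kcal/mol for the reaction energy in electronic energy between the separate, relaxed molecules of the two sides at ωB97M-V/def2-TZVP//B3LYP-D3(BJ)/def2-SVP in the gas phase lies 11.3 kcal/mol over the calculated value. The path itself spans a -47.4 kcal/mol reaction energy in electronic energy between the minima at the two ends of the path at ωB97M-V/def2-TZVP//B3LYP-D3(BJ)/def2-SVP in the gas phase.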